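`Fc1ccc([N:1]=[N+:3]=[N-:5])cc1.C[C:9]#[C:4]CO`

Notes to self on this step. Two bonds have to be made: N1-C4 and N5-C9. Nothing has to break outright as drawn. On the left stand two molecules, the azide `Fc1ccc([N:1]=[N+:3]=[N-:5])cc1` and the alkyne `C[C:9]#[C:4]CO`. In the azide the chain runs N1, N3, N5, and N1 carries the benzene ring, which has fluorine on the carbon opposite. In the alkyne, C4 and C9 are joined by the triple bond as drawn; C9 carries the methyl group and C4 carries the hydroxymethyl group. The two ends of the azide chain, N1 and N5, are the atoms that take on carbon partners, and N3 in the middle takes on none. N1 goes to C4 and N5 goes to C9.

The product `C[c:9]1[n:5][n:3][n:1](-c2ccc(F)cc2)[c:4]1CO` has a five-membered ring of three nitrogens and two carbons. Going round it: N1, N3, N5, C9, C4, and back to N1. So the hydroxymethyl group ends up on the ring atom next to N1, and the methyl group on the ring atom next to N5.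

The step drawn here, read from left to right, is a 1,3-dipolar cycloaddition of an azide to an alkyne.

A note on the bond numbers, for later: bond orders are Wiberg bond orders in the IAO basis and charges are IAO charges. Two further bonds belong on the list, N3-N5 and C4-C9. Both stay in place as bonds from left to right, and their computed order goes down.

What is open? How high is the climb from the complex of the two partners? Where on the path does the transition state lie? Do N1-C4 and N5-C9 change together or one after the other?

For all the energies from here on: barriers are counted from the complex of the two partners; unless something else is named they are given in electronic energy, in the gas phase, at B3LYP-D3(BJ)/def2-SVP.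

Reading along the path means watching the gaps N1-C4 and N5-C9 and the height over the complex. On the computed path, at 3% of the stretch of the path in which the bonds change the electronic energy at B3LYP-D3(BJ)/def2-SVP in the gas phase is 16.2 kcal/mol above the complex of the two partners, with N1-C4 at 2.48 Å (bond order 0.07), N5-C9 at 2.47 Å (0.08).

Now the top of the climb. In the calculation, the transition state lies at 29% of the stretch of the path in which the bonds change. The two atom pairs to read there are the same ones: at 29% of the stretch of the path in which the bonds change the electronic energy at B3LYP-D3(BJ)/def2-SVP in the gas phase is 22.1 kcal/mol above the complex of the two partners, with N1-C4 at 2.26 Å (bond order 0.24), N5-C9 at 2.12 Å (0.32).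

The climb to that saddle point comes out as a barrier of 22.1 kcal/mol in electronic energy above the complex of the two partners at B3LYP-D3(BJ)/def2-SVP in the gas phase. Beside it stands a barrier of 25.7 kcal/mol in electronic energy above the complex of the two partners at ωB97M-V/def2-TZVP//B3LYP-D3(BJ)/def2-SVP in the gas phase.

Now the question of order. How do the two new bonds compare at the top? At the transition state, N5-C9 and N1-C4 are about equally far along. And where does the saddle point stand on the stretch, going by the bonds? Judged by how far the bond changes have come, the transition state is early. Where does each new bond reach the midpoint of its change? N1-C4 is half changed at 58% of the stretch of the path in which the bonds change. N5-C9 is half changed at 50% of that stretch. How many stages does the stretch have? Along the path the bonds change in one stage.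

One more look along the stretch, at the new bonds and at the energy against the complex. Here at 99% of the stretch of the path in which the bonds change the electronic energy at B3LYP-D3(BJ)/def2-SVP in the gas phase is 44.3 kcal/mol below the complex of the two partners, with N1-C4 at 1.48 Å (bond order 1.13), N5-C9 at 1.38 Å (1.27). Careful here: the point at 99% of that stretch is not the path's end: its energy stands 17.5 kcal/mol above the minimum at the product end of the path. For the path as a whole, the calculation finds a reaction energy of -61.8 kcal/mol in electronic energy between the minima at the two ends of the path at B3LYP-D3(BJ)/def2-SVP in the gas phase.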